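The bonds to be made in `N#Cc1ccc([N:6]=[N+:1]=[N-:5])cc1.C/[CH:2]=[CH:9]\C=O>>C[C@@H:2]1[N:6](c2ccc(C#N)cc2)[N:1]=[N:5][C@@H:9]1C=O` are N6-C2 and N5-C9. As drawn, from left to right, this step is a 1,3-dipolar cycloaddition of an azide to an alkene. Partner A is `N#Cc1ccc([N:6]=[N+:1]=[N-:5])cc1`, which bears N1, N5 and N6, and partner B is `C/[CH:2]=[CH:9]\C=O`, which bears C2 and C9. In the drawing, C2-C9 drops to a single bond and N6-N1 drops to a single bond, while N1-N5 appears as a double bond on both sides of the arrow. Each reacting atom has its own neighbours: C2 carries a methyl group, C9 carries the aldehyde group, and N6 carries a benzene ring bearing the cyano group. The product is a ring of five atoms.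

What does the saddle point between these structures look like? The reacting atoms form a ring of five atoms there, and the shape is s-cis: the carbonyl group on C9 has its oxygen on the same side of its bond to C9 as the double bond C2-C9. The optimised structure has N6-C2 at 2.09 Å and N5-C9 at 2.17 Å at the transition state, and the product end of the path has N6-C2 at 1.48 Å at the product end of the path and N5-C9 at 1.48 Å. How far has each new bond come? Here the bond orders are of Wiberg's kind, in the IAO basis and the charges are IAO charges, at B3LYP-D3(BJ)/def2-SVP. In the calculation, N6-C2 stands at 38% of its change in bond order at the transition state, and N5-C9 stands at 35% of its change in bond order. At the transition state, N6-C2 and N5-C9 are about equally far along. The bonds already present in the partners stand with N6-N1 with a bond order of 1.36 at the transition state and C2-C9 with a bond order of 1.42. Where does this point lie on the path? The saddle point is early, and along the path the bonds change in one stage.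

Which partner gives electrons? The orbitals offer a gap of 4.8 eV from the HOMO of partner B to the LUMO of partner A at B3LYP-D3(BJ)/def2-SVP and a gap of 5.0 eV from the HOMO of partner A to the LUMO of partner B at B3LYP-D3(BJ)/def2-SVP. At the saddle point, partner B has given up 0.05 e of charge at the transition state, and partner A has taken up 0.05 e of charge at the transition state.

How high is the barrier? Here unless something else is named, barriers are counted from the separated molecules and given in enthalpy, in the gas phase, at ωB97M-V/def2-TZVP//B3LYP-D3(BJ)/def2-SVP. The calculation gives a barrier that comes to 17.4 kcal/mol in enthalpy above the separated molecules at ωB97M-V/def2-TZVP//B3LYP-D3(BJ)/def2-SVP in the gas phase. What does it cost to bend each partner into shape? As computed, the electronic distortion energy of partner B at B3LYP-D3(BJ)/def2-SVP in the gas phase, 7.5 kcal/mol, is smaller than that of partner A, 21.3 kcal/mol. Set against this cost stands an electronic interaction energy of -17.5 kcal/mol between the two distorted partners at the transition state at B3LYP-D3(BJ)/def2-SVP in the gas phase. Where does the step end? The computed balance of the step is a reaction energy that comes to -25.7 kcal/mol in enthalpy between the separate, relaxed molecules of the two sides at ωB97M-V/def2-TZVP//B3LYP-D3(BJ)/def2-SVP in the gas phase.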